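The bonds to be broken in `O=[c:3]1[o:2][c:5](-c2ccc(-c3cc(F)cc(F)c3)s2)[n:9][s:6]1>>O=[C:3]=[O:2].Fc1cc(F)cc(-c2ccc([C:5]#[N+:9][S-:6])s2)c1` are C5-O2 and S6-C3, and no bond forms between atoms that stand apart in the reactant. The step drawn here, read from left to right, is a loss of carbon dioxide from a 1,3,4-oxathiazol-2-one to a nitrile sulfide.

The reactant `O=[c:3]1[o:2][c:5](-c2ccc(-c3cc(F)cc(F)c3)s2)[n:9][s:6]1` is a neutral molecule built on a five-membered ring, and going around that ring one meets C3, O2, C5, N9 and S6, with S6 joined back to C3. C3 is a carbonyl carbon: it carries an oxygen outside the ring by a double bond, and its two ring neighbours are O2 and S6. C5 stands between O2 and N9, and its third substituent is a thiophene ring, attached through a carbon bonded to the thiophene sulfur. The other carbon bonded to that sulfur carries a phenyl ring with two fluorine atoms, each meta to the link with the thiophene. N9 and S6 carry no substituent, and the nitrogen-sulfur bond between them stays in place.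

C5-O2 and S6-C3 are both ring bonds, so the ring is cut at two places and two molecules result. C3-O2 rises to a double bond, and C3 now bears two doubly bonded oxygen atoms in carbon dioxide, `O=C=O`. In the second product, `Fc1cc(F)cc(-c2ccc([C:5]#[N+:9][S-:6])s2)c1`, C5-N9 rises to a triple bond, N9 bears a formal positive charge, and S6, now a terminal atom, bears a formal negative charge.

Geometries from B3LYP-D3(BJ)/def2-SVP; on them electronic energies in the gas phase, barriers from the reactant at its lowest located minimum. This step's barrier is 41.3 kcal/mol at M06-2X/def2-TZVP and 42.6 kcal/mol at ωB97M-V/def2-TZVP: it moves by +1.3 kcal/mol. The 170 steps of its class computed alike show +1.1 kcal/mol in the median for that change, eight of ten between +0.7 kcal/mol and +1.2 kcal/mol: this step lies over the upper end of that span. The barrier at M06-2X/def2-TZVP with the class's median added came within 0.4 kcal/mol of the barrier at ωB97M-V/def2-TZVP in eight of ten or more of these steps: allow for as much on a next step of the class. On this step itself 41.3 kcal/mol with the median added gives 42.4 kcal/mol, 0.2 kcal/mol from the 42.6 kcal/mol at ωB97M-V/def2-TZVP: within that allowance; the allowance is the longer of the span's two sides, so a step beyond the span's nearer end can still lie within the allowance; taken as it is, the barrier at M06-2X/def2-TZVP misses that at ωB97M-V/def2-TZVP by 1.3 kcal/mol; this step is one of the 170 steps counted.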